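Look at the groups in this drawing: `CS/[CH:5]=[CH:9]/[CH:4]=[CH2:2].C/[CH:8]=[CH:1]/C=O>>CS[C@@H:5]1[CH:9]=[CH:4][CH2:2][C@@H:8](C)[C@@H:1]1C=O`. C5 carries a methylthio group, and C2 at the other end of the chain is a methylene end. On the other partner, C8 bears a methyl group and C1 a formyl group.

The step drawn here, read from left to right, is a Diels-Alder reaction.

Which bonds must change? C2-C8 and C5-C1 form as new bonds, and these close a ring of six atoms. C4-C9 rises to a double bond. Each of C2-C4, C9-C5 and C8-C1 drops to a single bond. In the transition state the reacting atoms form a ring of six atoms, endo with formyl as the reference group.

What could you guess from the structures alone? The forecaster reasoned that the sulfur should push electrons into the diene and the aldehyde should pull them out of its partner. That pairing should narrow the frontier orbital gap compared with plain partners. The forecaster argued that the methyl on C8 should work against this by making its partner less electron-poor. It also expected the methylthio group to add some cost at C5-C1. Overall the barrier should lie somewhat below that of an unactivated pair. For the reaction energy, the forecaster reasoned that trading two pi bonds for two sigma bonds should be strongly downhill. It reasoned that lost conjugation and the substituents on the new ring should trim that gain somewhat.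

How high is the climb, then? Unless the sentence names something else, read every energy as electronic energy at ωB97M-V/def2-TZVP on geometries from B3LYP-D3(BJ)/def2-SVP in the gas phase and every barrier as measured from the separated molecules. The calculation finds a barrier of 15.7 kcal/mol in electronic energy above the separated molecules at ωB97M-V/def2-TZVP//B3LYP-D3(BJ)/def2-SVP in the gas phase. The blind forecast of 19.0 kcal/mol for the barrier in electronic energy above the separated molecules at ωB97M-V/def2-TZVP//B3LYP-D3(BJ)/def2-SVP in the gas phase turned out 3.3 kcal/mol too high.

You can quote this same saddle point in several kinds of energy. Zero-point energy is the vibrational energy that a molecule keeps even at absolute zero. Counting it brings you to a barrier of 18.2 kcal/mol in electronic energy with zero-point energy above the separated molecules at ωB97M-V/def2-TZVP//B3LYP-D3(BJ)/def2-SVP in the gas phase. Next in line stands a barrier of 17.0 kcal/mol in enthalpy above the separated molecules at ωB97M-V/def2-TZVP//B3LYP-D3(BJ)/def2-SVP in the gas phase. The step to free energy gives a barrier of 32.6 kcal/mol in free energy (harmonic, 1 atm) above the separated molecules at ωB97M-V/def2-TZVP//B3LYP-D3(BJ)/def2-SVP in the gas phase. The low modes come next, with a barrier of 32.7 kcal/mol in free energy (low modes after Grimme, 1 atm) above the separated molecules at ωB97M-V/def2-TZVP//B3LYP-D3(BJ)/def2-SVP in the gas phase. What does the standard state do? Changing it gives a barrier of 30.7 kcal/mol in free energy (harmonic, 1 M) above the separated molecules at ωB97M-V/def2-TZVP//B3LYP-D3(BJ)/def2-SVP in the gas phase. With both changes in place you reach a barrier of 30.9 kcal/mol in free energy (low modes after Grimme, 1 M) above the separated molecules at ωB97M-V/def2-TZVP//B3LYP-D3(BJ)/def2-SVP in the gas phase.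

Now keep the geometries and change the method. Side by side, the barrier in electronic energy above the separated molecules in the gas phase, always with the saddle point and the minima on both sides as optimised at B3LYP-D3(BJ)/def2-SVP, comes to 8.2 kcal/mol at B3LYP-D3(BJ)/def2-SVP, 20.6 kcal/mol at B3LYP/6-31G(d), 12.4 kcal/mol at M06-2X/6-311+G(d,p) and 15.7 kcal/mol at ωB97M-V/def2-TZVP. What is the shift for each? With B3LYP-D3(BJ)/def2-SVP as the reference, B3LYP/6-31G(d)//B3LYP-D3(BJ)/def2-SVP gives a barrier, counted from the separated molecules, that is 12.4 kcal/mol higher, in electronic energy in the gas phase. With B3LYP-D3(BJ)/def2-SVP as the reference, M06-2X/6-311+G(d,p)//B3LYP-D3(BJ)/def2-SVP gives a barrier, counted from the separated molecules, that is 4.2 kcal/mol higher, in electronic energy in the gas phase.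

And a surrounding solvent? Going from the gas phase to a conductor-like polarizable continuum model of acetonitrile at B3LYP-D3(BJ)/def2-SVP, in electronic energy, moves the barrier, counted from the separated molecules, by 0.8 kcal/mol: the two values count as about the same. Going from the gas phase to the SMD (solvation model based on density) continuum model of acetonitrile at B3LYP-D3(BJ)/def2-SVP, in electronic energy, moves the barrier, counted from the separated molecules, by 0.9 kcal/mol: the two values count as about the same. Going from the gas phase to a conductor-like polarizable continuum model of toluene at B3LYP-D3(BJ)/def2-SVP, in electronic energy, moves the barrier, counted from the separated molecules, by 0.4 kcal/mol: the two values count as about the same. Going from the gas phase to the SMD (solvation model based on density) continuum model of toluene at B3LYP-D3(BJ)/def2-SVP, in electronic energy, moves the barrier, counted from the separated molecules, by 0.9 kcal/mol: the two values count as about the same.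

Where does the step lead? The path shows a reaction energy that comes to -32.1 kcal/mol in electronic energy between the minima at the two ends of the path at B3LYP-D3(BJ)/def2-SVP in the gas phase. The step shows a reaction energy that comes to -36.5 kcal/mol in electronic energy between the minima at the two ends of the path at ωB97M-V/def2-TZVP//B3LYP-D3(BJ)/def2-SVP in the gas phase. The calculation arrives at a reaction energy that comes to -40.2 kcal/mol in electronic energy between the separate, relaxed molecules of the two sides at ωB97M-V/def2-TZVP//B3LYP-D3(BJ)/def2-SVP in the gas phase. The blind forecast of -34.0 kcal/mol for the reaction energy in electronic energy between the separate, relaxed molecules of the two sides at ωB97M-V/def2-TZVP//B3LYP-D3(BJ)/def2-SVP in the gas phase turned out 6.2 kcal/mol too high.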